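How high is the barrier to turning this amide, and does it hold up in free energy? Here is the molecule, a butanoyl amide on a pyrimidine: `CC[CH2:3][C:4](=[O:5])[NH:6][c:2]1nc(-c2ccccc2)c(-c2cccc(Cl)c2)c[n:1]1`. The motion is a turn about the carbon-nitrogen bond in an N-aryl amide. The axis is C4-N6. On its carbon end sit O5 and the propyl chain, which enters through C3. On its nitrogen end sit H6 and C2, the pyrimidine carbon lying between the two ring nitrogens, one of them N1. Further out, the ring carries a phenyl and a meta-chlorophenyl on neighbouring carbons, at the far end from the amide. Coordinates and energies are those of OrbMol v2 (a neural network potential).

The drawing leaves several things open. Which group faces O5 at each end of the turn? How far does the axis stretch at the top? Does N6 stay planar there or pucker? Do the other bonds at C4 respond? How does the pyrimidine ring sit against the amide along the way? And how far apart in energy do the two minima lie?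

Take the atoms on N6 first. H6 and C2 trade places: H6 is on the side of O5 before the turn, C2 after the turn. Two torsions taken from O5 follow each of them through the turn. Before the turn the torsion O5-C4-N6-H6 is about 0°, at the transition state 79°, after the turn about 165°. The torsion O5-C4-N6-C2 is about -175° before the turn, -62° at the saddle point and about 0° after the turn. At the saddle point H6 and C2 straddle the carbonyl plane and lean toward O5.

Now the axis itself. Before the turn C4-N6 is 1.39 Å, at the saddle point 1.45 Å, after the turn 1.39 Å. The shape at the nitrogen comes next. Before the turn the angle sum at N6 is 360°, at the saddle point about 350°, after the turn 359°. The carbon end has two further bonds to watch. Before the turn C4-O5 is 1.21 Å, at the transition state 1.20 Å, after the turn 1.21 Å. C4-C3 passes from 1.51 Å through 1.50 Å at the saddle to 1.52 Å. Last comes the pyrimidine ring against the amide. The tilt about N6-C2, counted from flat, goes from about 5° before the turn to about 25° at the transition state and to about 20° after the turn.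

Then the energies. The scale is gas-phase electronic energy, from the first minimum, except where stated. The turn carries an 11.4 kcal/mol barrier in electronic energy and a barrier of 10.9 kcal/mol in free energy at 298 K, Grimme's treatment of low modes. The barrier belongs to a single initial conformer. The second minimum sits 2.9 kcal/mol above the first in electronic energy. In free energy at 298 K the end lies at 2.6 kcal/mol against the start. The second minimum then faces a return barrier of 8.5 kcal/mol in electronic energy. The potential was built to copy ωB97M-V in def2-TZVPD. The amide can go round about C4-N6 in either sense. Just one of the two paths over the top was followed.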